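Start with the two molecules as drawn. The azide `Fc1cccc([N:8]=[N+:3]=[N-:2])c1` is a chain of three nitrogens: N8 carries the fluorinated aryl ring, N3 stands in the middle with a formal positive charge, and N2 stands at the open end with a formal negative charge. The alkene `CS(=O)(=O)[C:4](C)=[CH2:5]` has two different ends. C4 carries a methyl group and a methylsulfonyl group, and C5 is a bare methylene end. The two ends of the azide differ and the two ends of the alkene differ, so two ways of joining them can be drawn.

Which bonds does each way make? On the path named substituted carbon at terminal nitrogen, `Fc1cccc([N:8]=[N+:3]=[N-:2])c1.CS(=O)(=O)[C:4](C)=[CH2:5]>>CS(=O)(=O)[C@@:4]1(C)[N:2]=[N:3][N:8](c2cccc(F)c2)[CH2:5]1`, N8-C5 forms and N2-C4 forms. On the path named substituted carbon at substituted nitrogen, `Fc1cccc([N:8]=[N+:3]=[N-:2])c1.CS(=O)(=O)[C:4](C)=[CH2:5]>>CS(=O)(=O)[C@:4]1(C)[N:8](c2cccc(F)c2)[N:3]=[N:2][CH2:5]1`, N8-C4 forms and N2-C5 forms. In each case two bonds form, the carbon-carbon double bond and the N8-N3 double bond each drop to a single bond, and a ring of five atoms closes, made of three nitrogens and two carbons. The products differ in what stands next to C4: in `CS(=O)(=O)[C@@:4]1(C)[N:2]=[N:3][N:8](c2cccc(F)c2)[CH2:5]1` its ring neighbours are N2 and C5, and in `CS(=O)(=O)[C@:4]1(C)[N:8](c2cccc(F)c2)[N:3]=[N:2][CH2:5]1` they are the aryl-bearing N8 and C5. In both, C4 keeps its methyl and methylsulfonyl groups.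

Which of the two should come with the lower barrier? The forecaster reasoned that the filled orbital of the azide would mix with the empty orbital of the alkene. It mistakenly thought that this filled orbital would have its largest lobe on N2, whereas in an azide that lobe is on the substituted nitrogen, here N8. The forecaster argued that the methylsulfonyl group would pull density out of the double bond and leave C5 the electrophilic carbon. The forecaster expected that pairing N2 with C5 would put N8 onto C4. The forecaster judged that this supposed electronic match would count for more than the methyl group on C4. The forecaster expected that the substituted carbon at substituted nitrogen path would have the lower barrier.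

Unless something else is named, barriers are counted from the separated molecules and given in electronic energy, in the gas phase, at ωB97M-V/def2-TZVP//B3LYP-D3(BJ)/def2-SVP. The blind forecast that the substituted carbon at substituted nitrogen path would have the lower barrier does not hold: the barrier in electronic energy above the separated molecules at ωB97M-V/def2-TZVP//B3LYP-D3(BJ)/def2-SVP in the gas phase on the substituted carbon at substituted nitrogen path, 18.4 kcal/mol, and that on the substituted carbon at terminal nitrogen path, 18.2 kcal/mol, are about the same.

What does that leave between the two paths? The barrier in electronic energy above the separated molecules at ωB97M-V/def2-TZVP//B3LYP-D3(BJ)/def2-SVP in the gas phase of the substituted carbon at terminal nitrogen path and that of the substituted carbon at substituted nitrogen path lie 0.2 kcal/mol apart, which counts as about the same. The substituted carbon at terminal nitrogen path and the substituted carbon at substituted nitrogen path lie too close to name a winner.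

What do the two transition states look like? In each path the reacting atoms form a ring of five atoms: N8, N3, N2 and the two alkene carbons. By bond order is meant the Wiberg bond order in the IAO basis, at B3LYP-D3(BJ)/def2-SVP. N8-C5 stands at 34% of its change in bond order at the transition state of the substituted carbon at terminal nitrogen path, and N2-C4 stands at 32% of its change in bond order. N8-C5 and N2-C4 are about equally far along at the transition state of the substituted carbon at terminal nitrogen path. The other path joins different atom pairs. N8-C4 stands at 32% of its change in bond order at the transition state of the substituted carbon at substituted nitrogen path, and N2-C5 stands at 45% of its change in bond order. Across these structures, the transition state is early in both paths.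

How do the two transition states compare when both forming bonds are counted? Side by side, the mean share of their change in bond order that the two forming bonds have made at the transition state of the substituted carbon at terminal nitrogen path, 33%, is smaller than that at the transition state of the substituted carbon at substituted nitrogen path, 39%. And how evenly do the two forming bonds of each path advance? The synchronicity at the transition state of the substituted carbon at substituted nitrogen path, 0.83, is smaller than that at the transition state of the substituted carbon at terminal nitrogen path, 0.96.

What remains are the products and a second pair of barriers. For the closed rings, the reaction energy in electronic energy between the separate, relaxed molecules of the two sides at ωB97M-V/def2-TZVP//B3LYP-D3(BJ)/def2-SVP in the gas phase on the substituted carbon at terminal nitrogen path, -32.7 kcal/mol, is lower than that on the substituted carbon at substituted nitrogen path, -30.0 kcal/mol. For the two barriers at the level of the geometries, the barrier in electronic energy above the separated molecules at B3LYP-D3(BJ)/def2-SVP in the gas phase on the substituted carbon at terminal nitrogen path, 11.5 kcal/mol, is higher than that on the substituted carbon at substituted nitrogen path, 10.1 kcal/mol.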